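First the drawing: `O=[C:9]1[CH2:6][C@@:2](c2ccccc2)(c2ccc(F)cc2)[O:4]1>>O=[C:9]=[O:4].Fc1ccc([C:2](c2ccccc2)=[CH2:6])cc1`. The forecaster thought that everything here would hinge on C2. The step drawn here, read from left to right, is a loss of carbon dioxide from a beta-lactone ([2+2] cycloreversion to an alkene). I read the drawing for myself before going on. The lactone ring has four atoms. C2 is bonded to O4 and to C6. C9 is bonded to O4 and to C6 as well, and it carries the carbonyl oxygen. C2 also bears a phenyl ring and a para-fluorophenyl ring. C6 is a methylene carbon. Two bonds must break: C6-C9 and C2-O4. C6-C2 rises to a double bond in the alkene. O4-C9 rises to a double bond in carbon dioxide. I commit to that bond change and move on.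

Now the forecaster's chain of thought, one link at a time. The forecaster reasoned that C2-O4 would break furthest. The forecaster argued that stretching this bond would put positive character on C2. Both aryl rings should stabilise that charge by conjugation. O4 would stay attached to C9 and would carry the negative charge as a carboxylate-like fragment. C6 would have no stabilising substituent, so the forecaster reasoned that C6-C9 would lag. That bond should cleave only once the carbon dioxide was well formed and C6-C2 had gained double-bond character.

For the barrier, the forecaster reasoned that the two aryl groups should stabilise a zwitterion-like transition state. The barrier should then sit under that of an unsubstituted beta-lactone. The formation of carbon dioxide was thought to give a strong driving force. From this the forecaster guessed one figure for the barrier. For the lengths, the forecaster expected C2-O4 to be substantially broken at the transition state. C6-C9 should be stretched to a lesser degree there, since it would break later. The forecaster guessed a length for each. The forecaster pictured one bond largely gone and the other still mostly intact. The fragments would be unfinished at that point. The forecaster concluded that the transition state would sit midway and be central.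

That is the forecast, and I leave it there. I turn to the calculation.

Height comes first, and I fix the convention: unless something else is named, an energy here is an electronic energy at PBE0-D3(BJ)/def2-SVP on geometries from B3LYP-D3(BJ)/def2-SVP in the gas phase, and a barrier is counted from the reactant at its lowest located minimum. The calculation gives a barrier in electronic energy above the reactant at its lowest located minimum at PBE0-D3(BJ)/def2-SVP//B3LYP-D3(BJ)/def2-SVP in the gas phase that comes to 32.2 kcal/mol. The blind forecast of 35.0 kcal/mol for the barrier in electronic energy above the reactant at its lowest located minimum at PBE0-D3(BJ)/def2-SVP//B3LYP-D3(BJ)/def2-SVP in the gas phase lies 2.8 kcal/mol over the calculated value. For the step as a whole I have a reaction energy of -5.3 kcal/mol in electronic energy between the separate, relaxed molecules of the two sides at PBE0-D3(BJ)/def2-SVP//B3LYP-D3(BJ)/def2-SVP in the gas phase.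

Now the saddle point itself. It comes with a single imaginary frequency of 585i cm-1. C6-C9 makes up 58% of the stretching of the two breaking bonds in the imaginary mode, and C2-O4 makes up 42% of the stretching of the two breaking bonds in the imaginary mode.

I go to the lengths, bond by bond. For the carbon-carbon bond the optimised structures have C6-C9 at 1.52 Å at the reactant end of the path and C6-C9 at 1.66 Å at the transition state. The forecast of 1.75 Å for C6-C9 is 0.09 Å longer than the calculated value and counts as a hit. I do the same for the carbon-oxygen bond, with C2-O4 at 1.48 Å at the reactant end of the path and C2-O4 at 2.30 Å at the transition state. The forecast of 2.20 Å for C2-O4 is 0.10 Å shorter than the calculated value and counts as a hit.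

Lengths are one measure. I want a second. A convention comes with it: by bond order is meant the Wiberg bond order in the IAO basis, by charge the IAO charge, at B3LYP-D3(BJ)/def2-SVP. For the two breaking bonds I read C6-C9 with a bond order of 0.71 at the transition state and C2-O4 with a bond order of 0.13. For the other two I read C6-C2 with a bond order of 1.14 and O4-C9 with a bond order of 1.47.

Now I turn those orders into progress. C6-C9 has covered 25% of the way to its product bond order. C2-O4 has covered 85% of the way to its product bond order. As to sequence, along the path C6-C9 lags behind C2-O4. Of the overall form I note that the path has a single stage. One figure remains: on average the two breaking bonds stand at 55% of their change in bond order at the transition state. On the position of the saddle point, the blind forecast that the transition state would be central holds: this is a central transition state. This step's reaction energy is better taken from ωB97M-V/def2-TZVP, which on the same geometries gives -10.7 kcal/mol.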